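Reading the ring in `CC(C)O[C:9]1=[CH:6][CH2:8][N:5]=[N:7][CH2:1]1` outward from the reacting carbons, C1 and C8 are methylene groups, each bonded to a ring nitrogen. Next to C1 stands C9, which bears the isopropoxy group through its oxygen; next to C8 stands C6, which bears one hydrogen. The step as drawn is `CC(C)O[C:9]1=[CH:6][CH2:8][N:5]=[N:7][CH2:1]1>>CC(C)O[C:9]([CH:6]=[CH2:8])=[CH2:1].[N:5]#[N:7]`. As drawn, from left to right, this step is a retro-Diels-Alder loss of dinitrogen from a 3,6-dihydropyridazine to a diene. The starting material is a six-membered ring of four carbons and two nitrogens, with C9 doubly bonded to C6 and N5 doubly bonded to N7. The product side holds two separate molecules: the open-chain diene `CC(C)O[C:9]([CH:6]=[CH2:8])=[CH2:1]` and dinitrogen `[N:5]#[N:7]`. Two bonds break, C8-N5 and C1-N7, and these are the two links that join the nitrogens to the carbon chain. C8-C6 rises to a double bond and C9-C1 rises to a double bond, while C6-C9 drops to a single bond. N7-N5 rises to a triple bond. In the diene, C1 and C8 are the methylene ends, and C9 and C6 are the two inner carbons, with the isopropoxy group on C9, beside the methylene end C1.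

Only the level of the energy changes: the geometries are those of B3LYP-D3(BJ)/def2-SVP; each reaction energy is taken between the separate, relaxed molecules of the two sides; all energies are electronic energies in the gas phase. The reaction energy of this step is -32.2 kcal/mol at B3LYP-D3(BJ)/def2-SVP, -37.1 kcal/mol at ωB97M-V/def2-TZVP; that is a shift of -4.9 kcal/mol. Among the 345 steps counted for this class, the shift has its median at -5.0 kcal/mol; -6.5 kcal/mol to -3.4 kcal/mol holds eight of ten; this step, one of those counted, lies inside that span. As to a further step of the class, the estimate of the reaction energy at ωB97M-V/def2-TZVP is the value at B3LYP-D3(BJ)/def2-SVP less 5.0 kcal/mol, allowing 1.6 kcal/mol (how far the span above reaches from its median); it is the shift's spread that the margin measures: how near either level comes to the true value is another matter. For this step the rule yields -32.2 kcal/mol less 5.0 kcal/mol, that is -37.2 kcal/mol, where ωB97M-V/def2-TZVP gives -37.1 kcal/mol, 0.1 kcal/mol away, inside the margin.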